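Where on its path does the saddle point of this step lie, and does the step go with the others of its class?

Begin with the groups at the reacting atoms, as the drawing has them: `COC(=O)[c:2]1c(=O)o[cH:1][cH:4][cH:3]1.CS[C:5](C)=[CH2:7]>>COC(=O)[C@:2]12C(=O)O[C@H:1]([CH:4]=[CH:3]1)[CH2:7][C@:5]2(C)SC`. The first molecule is a six-membered ring of five carbons and one oxygen. C2 carries the methyl ester group and has the ring carbonyl carbon as a neighbour, so two carbonyl groups sit directly on this atom. C3 and C4 each carry one hydrogen. C1 also carries one hydrogen, and it is bonded to the ring oxygen, which in turn is bonded to the ring carbonyl carbon. The four carbons C2, C3, C4 and C1 make a chain of alternating bonds: double at C2-C3, single at C3-C4, double at C4-C1. The second molecule is a small alkene with its double bond between C5 and C7. C5 carries a methyl group and a methylthio group, with the sulfur bonded directly to C5. C7 is a methylene end, with two hydrogens and nothing else. All the substituents of this alkene therefore stand on one carbon.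

The step drawn here, read from left to right, is a Diels-Alder reaction of a 2-pyrone with an alkene.

Now follow the bonds. Two bonds form, C2-C5 and C1-C7. So the ring carbon with the ester group meets the alkene carbon with the methyl and methylthio groups, and the ring carbon bonded to oxygen meets the methylene end. The drawing shows no bond breaking. The other changes lie in the bonds already there. C2-C3 drops to a single bond, C4-C1 drops to a single bond, and C5-C7 drops to a single bond. C3-C4 rises to a double bond, the one carbon-carbon double bond left in the product. A new six-membered ring runs through C2, C3, C4, C1, C7 and C5. The ring carbonyl carbon and the ring oxygen now form a bridge between C2 and C1. In the product C2 and C5 are neighbours and neither carries a hydrogen: C2 still bears the ester group, and C5 still bears the methyl and methylthio groups. C1 keeps its one hydrogen, and C7 keeps its two.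

A bond's progress is the share made of its change in Wiberg bond order from end to end of the path; the energies, electronic, in the gas phase, at B3LYP-D3(BJ)/def2-SVP, count from the complex of the two partners. 17.7 kcal/mol is the barrier, -11.3 kcal/mol the reaction energy. The saddle point has C2-C5 at 2.95 Å (bond order 0.12) and C1-C7 at 1.90 Å (bond order 0.55). There the two forming bonds have come 34% of their way on the mean; in its class, 181 steps computed alike, the median is 40% and eight of ten lie between 37% and 43%: this step lies under the lower end of that span. Up to a reaction energy of -14.4 kcal/mol, their median, these steps make up the more downhill half, with saddle points at a median of 40%; the other half at 41%: within a point of each other: in this class the two halves do not part; this step is of the less downhill half. Three classes, computed alike and ordered by their median reaction energies, each with that median and, behind it, the median of how far the bonds have come at its saddle points: a gas-phase shift of a hydrogen from oxygen to silicon within the Lewis adduct of a silylene with a single water or alcohol molecule, the second half of the insertion into the O-H bond, 101 steps: -55.2 kcal/mol, 60%; this step's class, 181 steps: -14.4 kcal/mol, 40%; a loss of carbon dioxide from a 1,3,4-oxadiazol-2(3H)-one to a nitrile imine, 98 steps: +38.4 kcal/mol, 69%. Eight of ten or more of the steps of this step's class keep within 3 points of its median; allow for as much on a next step of the class. With the geometries unchanged, a better level, ωB97M-V/def2-TZVP, gives this step a reaction energy of -19.3 kcal/mol. At ωB97M-V/def2-TZVP the median reaction energy for this step's class would be about -21 kcal/mol in place of -14.4 kcal/mol.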